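In the drawing `C[O:9][C:2]Cc1ncco1.CC[SiH3:4]>>CC[SiH2:4][C@H:2](Cc1ncco1)[O:9]C`, a methoxy group sits on the reacting carbon C2, joined to it through O9. A methylene group stands next to C2 and links it to a five-membered ring holding one nitrogen and one oxygen, at the ring carbon between those two atoms. As drawn, from left to right, this step is an insertion of a singlet carbene into the Si-H bond of a hydrosilane.

Two molecules stand on the left. In the carbene partner, `C[O:9][C:2]Cc1ncco1`, C2 is drawn with two bonds and no hydrogen. The other partner, `CC[SiH3:4]`, is ethylsilane: Si4 carries an ethyl group and three hydrogens, and H4 is one of those three. On the right stands one molecule, `CC[SiH2:4][C@H:2](Cc1ncco1)[O:9]C`. Two bonds are new on that side. C2-Si4 forms and joins the two molecules through carbon and silicon. C2-H4 forms and puts on C2 the hydrogen that Si4 held on the left. One bond is gone: Si4-H4 breaks. C2 carries four different groups in the product and is drawn as a stereocentre with one defined configuration. On the product side, the silicon and the methoxy oxygen O9 sit on the same carbon, and the ring lies one methylene group away from that carbon.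

A reaction energy here is the product side's energy less the reactant side's, taken between the separate, relaxed molecules of the two sides; the level is B3LYP-D3(BJ)/def2-SVP in the gas phase, for geometries and harmonic frequencies too; the class is one in which two molecules become one; each species counts as an ideal gas at 1 atm, 298.15 K; what is called the entropy term is minus the temperature times the change of entropy: plus where entropy is lost, minus where it is gained. In electronic energy the reaction energy is -75.0 kcal/mol, in free energy -58.7 kcal/mol: this step's correction comes to +16.3 kcal/mol. The entropy term alone comes to +11.9 kcal/mol: the product is one molecule where two moved and turned freely, and that motion is now vibration; zero-point energy and thermal enthalpy make up the other +4.4 kcal/mol of the correction. Over all 30,148 computed steps in which two molecules become one, whatever their class, none larger than 28 non-hydrogen atoms, +18.1 kcal/mol is the median correction, and from +16.0 kcal/mol to +19.8 kcal/mol lie four in five; so the rule by the count of molecules reads, for a step of no known class: its electronic reaction energy plus 18.1 kcal/mol, with 2.1 kcal/mol as the margin. That count is mostly of cycloadditions, though, and a whole class of any kind can lie outside its margin, often at about 15 kcal/mol. In this one class 41 steps are counted: median correction +16.6 kcal/mol, four fifths of them between +15.4 kcal/mol and +18.3 kcal/mol; this step's own correction lies inside that range. The reaction energy in free energy of a further step of this class is estimated as its electronic reaction energy plus 16.6 kcal/mol, the margin being 1.7 kcal/mol (how far that range reaches from its median: at least four in five of the counted steps stay within that margin); both margins are on the correction between the two kinds of energy, neither on the level's own error. On this step, by the count of molecules alone, -75.0 kcal/mol plus 18.1 kcal/mol gives -56.9 kcal/mol, which lies 1.8 kcal/mol from the computed -58.7 kcal/mol: inside the count's margin of 2.1 kcal/mol. Worked with the class's median, -75.0 kcal/mol plus 16.6 kcal/mol comes to -58.4 kcal/mol, which lies 0.3 kcal/mol from the computed -58.7 kcal/mol, inside the class's margin of 1.7 kcal/mol; the nearer estimate is the class's.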